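Groups on the reacting atoms first, as drawn in `[F:4][C:3][F:6].FC(F)(F)[C:9]#[C:8]c1ccc(Cl)cc1>>FC(F)(F)[C:9]1=[C:8](c2ccc(Cl)cc2)[C@:3]1([F:4])[F:6]`: C3 carries the two fluorines F4 and F6, C9 carries a trifluoromethyl group, and C8 carries a phenyl ring with a chlorine para to the attachment point. As drawn, from left to right, this step is an addition of a singlet carbene to an alkyne (a cyclopropene forms). The carbene is `[F:4][C:3][F:6]`, difluorocarbene: C3 has two bonds, one to F4 and one to F6, and it is uncharged as drawn. The alkyne is `FC(F)(F)[C:9]#[C:8]c1ccc(Cl)cc1`, with C9 and C8 joined by a triple bond. Neither alkyne carbon bears a hydrogen, and the alkyne has two different ends. Two new bonds are needed, both from C3: C3-C9 forms and C3-C8 forms. C9-C8, a triple bond on the left of the arrow, is a double bond on the right. The product is `FC(F)(F)[C:9]1=[C:8](c2ccc(Cl)cc2)[C:3]1([F:4])[F:6]`, a cyclopropene with C3, C8 and C9 as its three ring atoms. C3 there has four single bonds, to F4, F6, C8 and C9, where the carbene had two. Counting neighbours in the product, C8 has the aryl ring, C9 and C3, while C9 has the trifluoromethyl carbon, C8 and C3. Every atom of the two reactants stands in the product. Nothing was optimised in a solvent model: the gas-phase geometries are kept, and the energy in such a model is computed on them as they are; the zero of every barrier is the separated molecules; every barrier here is an electronic energy at B3LYP-D3(BJ)/def2-SVP. This step has a barrier of 5.6 kcal/mol in the gas phase and one of 7.3 kcal/mol in a conductor-like polarizable continuum model of acetonitrile, a shift of +1.7 kcal/mol with the change of medium. Looking at all 101 counted steps of this class, a median shift of +1.3 kcal/mol is found, and a span of +0.9 kcal/mol to +1.7 kcal/mol for eight of ten; this step, itself counted, lies at the upper edge of that span. Turning to a further step of this class, add 1.3 kcal/mol to the value in the gas phase, and the result estimates that step's barrier in the conductor-like model of acetonitrile; that estimate has a margin of 0.4 kcal/mol (so far does the span reach from its median); the margin is on the shift alone, not on how true the continuum model is. Carried out on this step, the rule gives 5.6 kcal/mol plus 1.3 kcal/mol, that is 6.9 kcal/mol, while the conductor-like model of acetonitrile gives 7.3 kcal/mol; the gap, 0.4 kcal/mol, lies inside the margin; with nothing added the gap would be 1.7 kcal/mol. On the same geometries the more reliable ωB97M-V/def2-TZVP gives this step a gas-phase barrier of 12.9 kcal/mol.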